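Notes to self on the hydrogen shift in `C=C(/C=C\C)c1cccc(F)c1`. What the forecaster could see: the two structures, the list of bonds that change, the method and the medium. What it could not see: any energy, any length, any bond order from the calculation.

The step as drawn, with labels: `Fc1cccc([C:5](=[CH2:9])/[CH:8]=[CH:6]\[CH3:3])c1>>Fc1cccc(/[C:5]([CH3:9])=[CH:8]/[CH:6]=[CH2:3])c1`. C3 is the methyl carbon at one end of the chain and carries H3. C9 is the methylene carbon at the other end, joined to C5, and C5 also bears the fluorophenyl ring. Between them lie C6 and C8. In the drawn structures H3-C3 breaks and H3-C9 forms. C3-C6 rises to a double bond and so does C8-C5. C6-C8 drops to a single bond, and C5-C9 drops to a single bond as well. The product is `C=C/C=C(\C)c1cccc(F)c1`, with the methyl group now on the carbon that bears the ring.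

Now the forecast, in short. The forecaster pictured the hydrogen bridging the two chain ends while the double bonds slide along by one position. The forecaster reasoned that a strong bond to hydrogen has to be partly given up while the new one is still incomplete, so the climb should be a demanding one for a thermal reaction. The forecaster thought the aryl group would act mostly as a spectator, because it hangs on a carbon that neither gives nor takes the hydrogen. It reasoned that the conjugation with the ring might take a bit off the barrier, and that the fluorine would count for next to nothing. The forecaster judged the two sides of the reaction to be alike in their substitution. From that likeness it expected an energy profile with ends at close to equal height. The forecaster concluded that the saddle point should lie midway along the path. The hydrogen was expected to stand about equally distant from both carbons, with both partial bonds stretched beyond a normal bond to hydrogen.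

On to the computed numbers, geometry to begin with. At the start, the optimised structure has an H3-C3 distance of 1.10 Å at the reactant end of the path. At the saddle point the breaking bond shows an H3-C3 distance of 1.43 Å at the transition state. For this bond, the forecast of 1.45 Å for H3-C3 came out 0.02 Å too long, which counts as a hit. The other contact of the hydrogen comes out as an H3-C9 distance of 1.43 Å. The forecast of 1.45 Å for H3-C9 came out 0.02 Å too long, which counts as a hit. The saddle point carries a single imaginary frequency of 1616i cm-1, and in that motion H3-C9 makes up 51% of the stretching of the two forming and breaking bonds in the imaginary mode.

How far have the bonds come? A convention is needed for that: bond orders are Wiberg bond orders in the IAO basis and charges are IAO charges, at B3LYP-D3(BJ)/def2-SVP. The hydrogen has a bond order of 0.47 for H3-C9 at the transition state and a bond order of 0.46 for H3-C3. In terms of progress, H3-C9 has made 49% of its change in bond order, and H3-C3 has made 52% of its change in bond order. Along the carbon chain I note a bond order of 1.37 for C3-C6, a bond order of 1.49 for C6-C8 and a bond order of 1.38 for C8-C5. The remaining chain bond has a bond order of 1.34 for C5-C9. The calculation also assigns a synchronicity of 0.97 at the transition state. As to where the saddle point lies on the path, the blind forecast that the transition state would be central holds: the saddle point is central.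

Charges, for completeness: H3 goes from a charge of 0.14 e on H3 at the reactant end of the path to a charge of 0.15 e on H3 at the transition state.

Last, the energies. Convention for these notes: energies are given in electronic energy at ωB97M-V/def2-TZVP//B3LYP-D3(BJ)/def2-SVP in the gas phase, unless something else is named, and a barrier is counted from the minimum at the reactant end of the path. Between the two ends the calculation finds a reaction energy in electronic energy between the minima at the two ends of the path at ωB97M-V/def2-TZVP//B3LYP-D3(BJ)/def2-SVP in the gas phase that comes to 1.0 kcal/mol. The climb to the saddle point is a 37.0 kcal/mol barrier in electronic energy above the minimum at the reactant end of the path at ωB97M-V/def2-TZVP//B3LYP-D3(BJ)/def2-SVP in the gas phase. On the height of that climb, the blind forecast of 36.5 kcal/mol for the barrier in electronic energy above the minimum at the reactant end of the path at ωB97M-V/def2-TZVP//B3LYP-D3(BJ)/def2-SVP in the gas phase came out 0.5 kcal/mol too low, which counts as a hit.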